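The bonds to be made and broken are read from the reaction as drawn: `CC(=O)[C:4]#[N+:2][O-:5].OC[C:3]#[CH:6]>>CC(=O)[c:4]1[n:2][o:5][c:3](CO)[cH:6]1`. The step drawn here, read from left to right, is a 1,3-dipolar cycloaddition of a nitrile oxide to an alkyne. Two bonds form, C4-C6 and O5-C3, and each joins an atom of one partner to an atom of the other. Every atom of both partners stands in the drawn product. Two further bonds stay in place as links between the same atoms: C4-N2 and C6-C3 are each a triple bond on the left of the arrow and a ring bond on the right.

The nitrile oxide offers a chain of three reacting atoms. C4 is triply bonded to N2, which bears the formal positive charge and is singly bonded to O5, which bears the formal negative charge. C4 also carries an acetyl group, attached through its carbonyl carbon. The alkyne partner is propargyl alcohol, with a terminal triple bond between C6 and C3: C6 bears a hydrogen, and C3 bears a hydroxymethyl group.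

The two partners are joined in one particular sense, as drawn: C4, the carbon of the nitrile oxide, bonds to C6, the alkyne carbon bearing hydrogen, and O5 bonds to C3, the alkyne carbon bearing the hydroxymethyl group. What is new in the product is a five-membered isoxazole ring, closed by these two bonds, with the formal charges gone. C4 now bears the acetyl group as a ring substituent, C3 the hydroxymethyl group and C6 its hydrogen. The hydroxyl group and the acetyl carbonyl stand outside the ring, drawn as they were.

Counted from the complex of the two partners: electronic energies, gas phase, geometries from B3LYP-D3(BJ)/def2-SVP throughout. The two molecules first bind to a complex that lies 9.7 kcal/mol below them at B3LYP-D3(BJ)/def2-SVP; from the separated molecules the saddle point stands at 0.6 kcal/mol: the barriers here count from the complex, where the climb starts. The depth of the complex is no sharp number here: in a double-zeta basis close partners borrow each other's basis functions, and that lowers both the complex and the transition state by a few kcal/mol against the separated molecules. This step's barrier reads 10.3 kcal/mol at B3LYP-D3(BJ)/def2-SVP and 14.4 kcal/mol at ωB97M-V/def2-TZVP, a move by +4.1 kcal/mol. The class's own record, 122 steps computed alike: a median move of +2.2 kcal/mol, eight of ten from +0.8 kcal/mol to +3.1 kcal/mol: this step lies over the upper end of that span. For a next step of this class computed alike: add the class's median to the barrier at B3LYP-D3(BJ)/def2-SVP and allow for 1.4 kcal/mol: in eight of ten or more of these steps the sum lay that near the barrier at ωB97M-V/def2-TZVP. On this step itself 10.3 kcal/mol with the median added gives 12.5 kcal/mol, 1.9 kcal/mol from the 14.4 kcal/mol at ωB97M-V/def2-TZVP: outside that allowance; with nothing added the two barriers lie 4.1 kcal/mol apart; this step is one of the 122 steps counted.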